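Take the reaction `C[C:9](C#N)=[N+:6]=[N-:7].FC(F)(F)[N:4]=[CH2:2]>>C[C@:9]1(C#N)[N:6]=[N:7][N:4](C(F)(F)F)[CH2:2]1` and ask which bonds have to be made and broken among C9, N6, N7, N4 and C2. As drawn, from left to right, this step is a 1,3-dipolar cycloaddition of a diazo compound to an imine. What is new on the product side? C9-C2 forms, and N7-N4 forms. What is gone? No pair of atoms is parted: C9-N6 drops to a single bond, and C2-N4 drops to a single bond. On the left you have two separate molecules. The diazo compound `C[C:9](C#N)=[N+:6]=[N-:7]` has C9 doubly bonded to N6, with the formal plus charge on N6 and the formal minus charge on the terminal N7. C9 carries a methyl group and a cyano group. The imine `[CH2:2]=[N:4]C(F)(F)F` has a methylene end at C2, and its N4 carries a trifluoromethyl group. On the right stands one molecule, `C[C@@:9]1(C#N)[CH2:2][N:4](C(F)(F)F)[N:7]=[N:6]1`, a five-membered ring of three nitrogens and two carbons, with no formal charge on any atom. Read round it and you meet C9, N6, N7, N4 and C2. What does C9 hold on the right? It has four different substituents, namely the methyl group, the cyano group, N6 and C2, and the drawing gives this centre one defined configuration.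

Electronic energies in the gas phase are used throughout; reaction energies are differences between the separate, relaxed molecules of the two sides; both levels are run on one set of geometries, from B3LYP-D3(BJ)/def2-SVP. From B3LYP-D3(BJ)/def2-SVP to ωB97M-V/def2-TZVP this step's reaction energy goes from -21.5 kcal/mol to -25.9 kcal/mol, a shift of -4.4 kcal/mol. Within the class, over 68 counted steps, the shift has its median at -2.1 kcal/mol; -3.3 kcal/mol to -1.1 kcal/mol holds eight of ten; this step, one of those counted, lies under that span. As to a further step of the class, the estimate of the reaction energy at ωB97M-V/def2-TZVP is the value at B3LYP-D3(BJ)/def2-SVP less 2.1 kcal/mol, usually to within 1.2 kcal/mol (how far the span above reaches from its median); that margin is on the change of level alone. Worked on this step, -21.5 kcal/mol less 2.1 kcal/mol makes -23.6 kcal/mol, where ωB97M-V/def2-TZVP gives -25.9 kcal/mol, 2.3 kcal/mol away, outside the margin.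

How often such an estimate holds was counted on some computed cases of the class; for further cases it may hold less often.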